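Seeing the structures, the forecaster thought at once of the small molecule on the right of the arrow: `FC(F)(F)[C:5]1=[C:4](c2cccnc2)[CH2:3][N:9]=[N:2][CH2:6]1>>FC(F)(F)[C:5]([C:4](c1cccnc1)=[CH2:3])=[CH2:6].[N:9]#[N:2]`. The left side is a six-membered ring. C3 and C6 are methylene carbons, each tied to one of the two ring nitrogens, N9 and N2, and these nitrogens share a double bond. Between C3 and C6 run C4 and C5, joined by a double bond, with a pyridine ring on C4 and the trifluoromethyl group on C5. As drawn, from left to right, this step is a retro-Diels-Alder loss of dinitrogen from a 3,6-dihydropyridazine to a diene. Reading the drawing, C3-N9 and C6-N2 break, N2-N9 rises to a triple bond, C3-C4 and C5-C6 each rise to a double bond, and C4-C5 drops to a single bond.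

The forecaster thought that dinitrogen would be a very stable fragment to leave behind. It reasoned that this stability should ease the barrier. It also argued that the two carbon-nitrogen bonds would still have to stretch considerably before that payoff arrived. The forecaster judged the height of the barrier by weighing those two pulls against each other.

The forecaster reasoned that the two substituents would make the ends of the ring differ. It reasoned, mistakenly, that the pyridine ring on C4 should spread out the allylic character growing at C3 as C3-N9 stretched; in fact C4 is the middle carbon of that allyl unit, and an allylic charge or radical does not spread into a group there. C5 with its trifluoromethyl group was expected to offer no such help. The forecaster concluded that C3-N9 should be clearly the longer bond at the transition state and that C6-N2 should trail it. The forecaster guessed a length for each bond, starting from a normal carbon-nitrogen single bond. The forecaster pictured the transition state roughly midway between reactant and product, with both bonds stretched and N2-N9 partway to a triple bond.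

Now the energies. What follows is electronic energy at ωB97M-V/def2-TZVP on geometries from B3LYP-D3(BJ)/def2-SVP in the gas phase wherever nothing else is named, with each barrier counted from the reactant at its lowest located minimum. Across the whole step the calculation arrives at a reaction energy of -36.1 kcal/mol in electronic energy between the separate, relaxed molecules of the two sides at ωB97M-V/def2-TZVP//B3LYP-D3(BJ)/def2-SVP in the gas phase.

What does a surrounding continuum do to the climb? Going from the gas phase to a conductor-like polarizable continuum model of acetonitrile at B3LYP-D3(BJ)/def2-SVP, in electronic energy, raises the barrier, counted from the reactant at its lowest located minimum, by 1.7 kcal/mol. Going from the gas phase to the SMD (solvation model based on density) continuum model of acetonitrile at B3LYP-D3(BJ)/def2-SVP, in electronic energy, raises the barrier, counted from the reactant at its lowest located minimum, by 2.7 kcal/mol. With toluene as the surrounding continuum, going from the gas phase to a conductor-like polarizable continuum model of toluene at B3LYP-D3(BJ)/def2-SVP, in electronic energy, moves the barrier, counted from the reactant at its lowest located minimum, by 1.0 kcal/mol, which counts as about the same. Going from the gas phase to the SMD (solvation model based on density) continuum model of toluene at B3LYP-D3(BJ)/def2-SVP, in electronic energy, raises the barrier, counted from the reactant at its lowest located minimum, by 1.6 kcal/mol.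

And the height itself? With the saddle point and the minima on both sides kept as optimised at B3LYP-D3(BJ)/def2-SVP, the barrier in electronic energy above the reactant at its lowest located minimum in the gas phase comes to 10.6 kcal/mol at B3LYP-D3(BJ)/def2-SVP, 10.3 kcal/mol at B3LYP/6-31G(d), 12.0 kcal/mol at M06-2X/def2-TZVP, 14.4 kcal/mol at ωB97X-D/def2-TZVP and 13.2 kcal/mol at ωB97M-V/def2-TZVP. The blind forecast of 31.0 kcal/mol for the barrier in electronic energy above the reactant at its lowest located minimum at ωB97M-V/def2-TZVP//B3LYP-D3(BJ)/def2-SVP in the gas phase lies 17.8 kcal/mol over the calculated value.

Turn now to the top of the path, where the ring is coming apart. The structure there carries a single imaginary frequency of 538i cm-1. Of the stretching of the two breaking bonds in the imaginary mode, C3-N9 makes up 51%, and of the stretching of the two breaking bonds in the imaginary mode, C6-N2 makes up 49%.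

On the C3 side, the path runs from a C3-N9 distance of 1.50 Å at the reactant end of the path to a C3-N9 distance of 1.83 Å at the transition state. The forecast of 2.25 Å for C3-N9 is 0.42 Å longer than the calculated value.

The C6 side starts at a C6-N2 distance of 1.51 Å at the reactant end of the path and reaches a C6-N2 distance of 1.84 Å at the transition state. The forecast of 2.02 Å for C6-N2 is 0.18 Å longer than the calculated value. C3-N9 at the transition state, 1.83 Å, and C6-N2, 1.84 Å, are about the same.

Lengths alone leave open how far each bond has travelled, and for that a second measure comes in. The bond orders are of Wiberg's kind, in the IAO basis and the charges are IAO charges, at B3LYP-D3(BJ)/def2-SVP. The two breaking bonds show a bond order of 0.58 for C3-N9 at the transition state and a bond order of 0.57 for C6-N2. Around the rest of the ring, the transition state has a bond order of 2.38 for N2-N9, a bond order of 1.28 for C3-C4 and a bond order of 1.29 for C5-C6. The bond between the two substituted carbons stands at a bond order of 1.45 for C4-C5.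

What do the atoms at the breaking bonds carry? One methylene end has C3 with a charge of -0.19 e at the reactant end of the path and C3 with a charge of -0.21 e at the transition state. The other has C6 with a charge of -0.19 e at the reactant end of the path and C6 with a charge of -0.21 e at the transition state. One ring nitrogen has N2 with a charge of -0.08 e at the reactant end of the path and N2 with a charge of -0.05 e at the transition state. Its neighbour has N9 with a charge of -0.09 e at the reactant end of the path and N9 with a charge of -0.05 e at the transition state.

How far along is the step at its top? C3-N9 has made 40% of its change in bond order, and C6-N2 has made 40% of its change in bond order. At the transition state, C6-N2 and C3-N9 are about equally far along, with a synchronicity of 0.99 at the transition state. Along the path C6-N2 and C3-N9 change together, and along the path the bonds change in one stage. On average the two breaking bonds stand at 40% of their change in bond order at the transition state. The blind forecast that the transition state would be central holds: the saddle point is central.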